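Question: which atoms of the two molecules in `N#Cc1ccc([N:8]=[N+:9]=[N-:1])cc1.O=C[CH:7]=[CH2:2]>>N#Cc1ccc([N:8]2[N:9]=[N:1][CH2:2][C@@H:7]2C=O)cc1` become bonded, and what stands at those atoms?

The ring in which the bonds change is the five-membered ring of the product, `N#Cc1ccc([N:8]2[N:9]=[N:1][CH2:2][C@@H:7]2C=O)cc1`, and its atoms are N8, N9, N1, C2 and C7. The step drawn here, read from left to right, is a 1,3-dipolar cycloaddition of an azide to an alkene.

The azide, `N#Cc1ccc([N:8]=[N+:9]=[N-:1])cc1`, is a benzene ring with a cyano group and an azide chain para to each other. In that chain N8 is the nitrogen attached to the benzene ring, N9 is the central nitrogen with a formal positive charge, and N1 is the chain end with a formal negative charge. The alkene, `O=C[CH:7]=[CH2:2]`, is propenal: C7 and C2 share the double bond, C7 carries the aldehyde group and one hydrogen, and C2 is a methylene end.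

Two bonds form: N8-C7 joins the nitrogen bearing the benzene ring to the carbon bearing the aldehyde group, and N1-C2 joins the chain end of the azide to the methylene end. N8-N9 drops to a single bond, and C7-C2 drops to a single bond. No pair of atoms loses its bond altogether. The formal charges on N9 and N1 are gone in the product, which is one neutral molecule. C7 is a stereocentre in the product, drawn as a single enantiomer.

In this class two molecules become one; both reaction energies are taken between the separate, relaxed molecules of the two sides, the reactant side's energy being taken off the product side's; the level is B3LYP-D3(BJ)/def2-SVP in the gas phase, for geometries and harmonic frequencies too; 298.15 K, every species an ideal gas at 1 atm. In electronic energy the reaction energy is -24.6 kcal/mol, in free energy -8.0 kcal/mol: this step's correction comes to +16.6 kcal/mol. The entropy term alone comes to +13.8 kcal/mol: the product is one molecule where two moved and turned freely, and that motion is now vibration; beside the entropy term stands +2.8 kcal/mol of zero-point energy and thermal enthalpy. Whatever the class, over 22,021 computed steps in which two molecules become one, the largest with 28 non-hydrogen atoms, the corrections centre on a median of +18.1 kcal/mol, with four in five between +16.1 kcal/mol and +19.7 kcal/mol; where no class is known, add 18.1 kcal/mol to the electronic reaction energy and keep a margin of 2.0 kcal/mol. The margin is too narrow for some kinds of joining, though, whose correction is only about 15 kcal/mol. +17.5 kcal/mol is the median correction of 636 counted steps of this one class; four in five of them lie from +16.6 kcal/mol to +18.5 kcal/mol; this step's own correction lies at the lower end of that range. On a further step of the class the estimate of the reaction energy in free energy is its electronic reaction energy plus 17.5 kcal/mol, give or take 1.0 kcal/mol (how far that range reaches from its median); a margin here is on the correction alone, not on the reaction energy's own accuracy. This step by the coarser rule: -6.5 kcal/mol, against -8.0 kcal/mol from the calculation, a gap of 1.5 kcal/mol, inside that rule's margin of 2.0 kcal/mol. With the class known, -24.6 kcal/mol plus 17.5 kcal/mol comes to -7.1 kcal/mol, which leaves 0.9 kcal/mol to the computed -8.0 kcal/mol, inside the class's margin of 1.0 kcal/mol; on this step the class's rule is the closer of the two.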